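`CC[C@@:2]1(c2ccccc2F)[CH2:7][C:6](=O)[O:4]1>>CC[C:2](c1ccccc1F)=[CH2:7].O=[C:6]=[O:4]`

`CC[C@@:2]1(C2CCCC2)[CH2:7][C:6](=O)[O:4]1>>CC[C:2](C1CCCC1)=[CH2:7].O=[C:6]=[O:4]`

Read from left to right, both reactions drawn here are of one class: each is a loss of carbon dioxide from a beta-lactone ([2+2] cycloreversion to an alkene).

The single change between the two structures is the group on C2: the 2-fluorophenyl member carries a benzene ring with fluorine on the ring carbon adjacent to the point of attachment, and the cyclopentyl member carries a saturated five-membered carbocycle there. The rest of the drawing is common to both. Each reactant contains a four-membered lactone ring. Its ring atoms are C2, C7, C6 and O4: C6 is the carbonyl carbon, O4 is the ring oxygen, C7 is a methylene carbon, and C2 is a stereocentre with no hydrogen that also bears an ethyl group. Two bonds break in both reactions, C7-C6 and C2-O4. C7-C2 rises to a double bond, and O4-C6 rises to a double bond as well. The varied group is bonded directly to C2, which is a reacting atom: C2 gives up its bond to O4 and keeps its bond to C7. The products are carbon dioxide, made up of C6, O4 and the carbonyl oxygen, and an alkene with a terminal methylene at C7; C2, the other alkene carbon, bears the ethyl group and, according to the member, the 2-fluorophenyl or the cyclopentyl group.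

The kind of energy and the medium stay the same throughout: electronic energy, in the gas phase; both members' barriers are counted from the reactant at its lowest located minimum; at 1.0 kcal/mol or less a gap counts as too close to call; one set of geometries, from B3LYP-D3(BJ)/def2-SVP, serves both levels.

At B3LYP-D3(BJ)/def2-SVP, the 2-fluorophenyl member has a barrier of 35.1 kcal/mol and the cyclopentyl member one of 31.9 kcal/mol; between the two lies a gap of 3.2 kcal/mol, the cyclopentyl member being the lower.

At B3LYP-D3(BJ)/def2-TZVP the calculation gives 31.1 kcal/mol for the 2-fluorophenyl member and 28.5 kcal/mol for the cyclopentyl member; the cyclopentyl member's is the lower by 2.6 kcal/mol.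

From B3LYP-D3(BJ)/def2-SVP to B3LYP-D3(BJ)/def2-TZVP the 2-fluorophenyl member's barrier moves by -4.0 kcal/mol and the cyclopentyl member's by -3.4 kcal/mol; taken as the cyclopentyl member's barrier less the 2-fluorophenyl member's, the gap is -3.2 kcal/mol at B3LYP-D3(BJ)/def2-SVP and -2.6 kcal/mol at B3LYP-D3(BJ)/def2-TZVP, a move of 0.6 kcal/mol.

Taking the counted pairs of the class together, 196 pairs of 106 reactions, the sizes of the moves have these medians: 3.4 kcal/mol for a barrier, 0.5 kcal/mol for a gap; for eight of ten gaps the move is 1.0 kcal/mol or less; 151 of the pairs have a gap that is called at B3LYP-D3(BJ)/def2-SVP: at B3LYP-D3(BJ)/def2-TZVP the order is kept in 140 of these, turned round in none and too close to call in 11; the class's count takes in this pair too.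

For a further pair of this class, the gap at B3LYP-D3(BJ)/def2-SVP carries over to B3LYP-D3(BJ)/def2-TZVP as it is, within 1.0 kcal/mol in eight cases of ten; a barrier by itself moves by 3.4 kcal/mol in the median, at least twice as far as a gap (0.5 kcal/mol); how true either level is lies outside these numbers.

Worked on this pair: a move of 0.6 kcal/mol, within the allowance of 1.0 kcal/mol; the order of the two holds, with the cyclopentyl member the lower at B3LYP-D3(BJ)/def2-SVP as at B3LYP-D3(BJ)/def2-TZVP.

How often such an estimate holds was counted on some computed cases of the class; for further cases it may hold less often.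

On the same geometries the more reliable ωB97M-V/def2-TZVP gives barriers of 40.7 kcal/mol for the 2-fluorophenyl member and 36.6 kcal/mol for the cyclopentyl member.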